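`Cl[C:8]([CH:6]=[C:4]=[O:5])=[O:7].FC(F)(F)[C:1](C(F)(F)F)=[O:2]`

What changes along with the barrier when I swap the group on C8 of this ketene?

Let us take it slowly. The one position that varies is C8, and four groups are tried there: chloro, isopropoxy, phenyl and trifluoromethyl. Start with the chloro member, drawn with its labels: `Cl[C:8]([CH:6]=[C:4]=[O:5])=[O:7].FC(F)(F)[C:1](C(F)(F)F)=[O:2]>>FC(F)(F)[C:1]1(C(F)(F)F)[O:7][C:8](Cl)=[CH:6][C:4](=[O:5])[O:2]1`. Read it from left to right. The reactant on the left carries the chain O7, C8, C6, C4, O5, with the varying group on C8. The second reactant, `[O:2]=[C:1](C(F)(F)F)C(F)(F)F`, stays unchanged through all four members: a ketone whose carbon C1 bears two trifluoromethyl groups and a double bond to O2.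

Two bonds form in every member. O7-C1 is a new bond from the oxygen on C8 to the ketone carbon, and C4-O2 is a new bond from the ketene carbon to the ketone oxygen. Around them the drawing shifts: C8-C6 rises to a double bond, O7-C8 drops to a single bond, C6-C4 drops to a single bond, and C1-O2 drops to a single bond. The product, `[O:5]=[C:4]1[CH:6]=[C:8](Cl)[O:7][C:1](C(F)(F)F)(C(F)(F)F)[O:2]1`, is a ring of six atoms. Walking round it, you meet C1, O7, C8, C6, C4 and O2.

Now to what differs. The group sits directly on C8. In the product C8 is a ring atom, joined to O7 and joined by a double bond to C6. C8 belongs to neither forming bond, but it is the direct neighbour of O7. Sort the members by the atom that joins the group to C8. In the chloro member that atom is chlorine. In the isopropoxy member, `CC(C)OC(=O)C=C=O`, it is an oxygen. In the phenyl member, `O=C=CC(=O)c1ccccc1`, and the trifluoromethyl member, `O=C=CC(=O)C(F)(F)F`, it is a carbon: a ring carbon in the one, a carbon with three fluorines in the other.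

What is open now is how high each barrier is, and which other quantity moves from member to member along with it. We will take one quantity at a time. Before any energy, fix the terms: the level is ωB97M-V/def2-TZVP//B3LYP-D3(BJ)/def2-SVP in the gas phase and the energies are given in electronic energy, unless something else is named; a barrier is counted from the separated molecules.

What barrier does each group give? In the calculation, in rising order of the barrier in electronic energy above the separated molecules at ωB97M-V/def2-TZVP//B3LYP-D3(BJ)/def2-SVP in the gas phase: the phenyl member, -1.4 kcal/mol; the isopropoxy member, 0.7 kcal/mol, and the trifluoromethyl member, 1.2 kcal/mol, about the same; the chloro member, 5.6 kcal/mol. Between them the calculation finds a range of 7.0 kcal/mol between the lowest and the highest value of the barrier in electronic energy above the separated molecules at ωB97M-V/def2-TZVP//B3LYP-D3(BJ)/def2-SVP in the gas phase in the series.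

Take the reaction energy next. From the calculation, in rising order of the reaction energy in electronic energy between the separate, relaxed molecules of the two sides at ωB97M-V/def2-TZVP//B3LYP-D3(BJ)/def2-SVP in the gas phase: the phenyl member, -33.2 kcal/mol; the trifluoromethyl member, -29.8 kcal/mol; the chloro member, -20.9 kcal/mol, and the isopropoxy member, -20.3 kcal/mol, about the same. Does the reaction energy go along with the barrier here?

Among the four members, in every pair that differs in both, the lower barrier in electronic energy above the separated molecules at ωB97M-V/def2-TZVP//B3LYP-D3(BJ)/def2-SVP in the gas phase goes with the lower reaction energy between the separate, relaxed molecules of the two sides; in one further pair the barrier differs though the reaction energy does not.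

Next comes the transition state itself. The bond orders are of Wiberg's kind, in the IAO basis, at B3LYP-D3(BJ)/def2-SVP. Where on the path does it stand? The transition state is early in all four members.

How far has the forming bond C4-O2 come in each member? By the calculation, C4-O2 has made 16% of its change in bond order at the transition state of the phenyl member, and C4-O2 has made 23% of its change in bond order at the transition state of the isopropoxy member. Likewise, C4-O2 has made 21% of its change in bond order at the transition state of the trifluoromethyl member, and C4-O2 has made 29% of its change in bond order at the transition state of the chloro member. Does that share go along with the barrier here?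

Among the four members, in every pair that differs in both, the lower barrier in electronic energy above the separated molecules at ωB97M-V/def2-TZVP//B3LYP-D3(BJ)/def2-SVP in the gas phase goes with the smaller share of its change in bond order that C4-O2 has made at the transition state; in one further pair the barrier differs though that share does not.

Turn now to the other new bond, O7-C1, and to its length. The optimised structures have an O7-C1 distance of 1.92 Å at the transition state of the phenyl member and an O7-C1 distance of 1.84 Å at the transition state of the isopropoxy member. For the remaining two groups they have an O7-C1 distance of 1.94 Å at the transition state of the trifluoromethyl member and an O7-C1 distance of 1.90 Å at the transition state of the chloro member. Does that distance go along with the barrier here?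

Among the four members, in two of the three pairs that differ in both, the lower barrier in electronic energy above the separated molecules at ωB97M-V/def2-TZVP//B3LYP-D3(BJ)/def2-SVP in the gas phase goes with the longer O7-C1 distance at the transition state, in the other one with the shorter: the two do not go one way together; in two further pairs the barrier differs though that distance does not.

One quantity remains, how evenly the two new bonds change. In rising order of the synchronicity at the transition state: the phenyl member, 0.70, and the isopropoxy member, 0.75, about the same; the trifluoromethyl member, 0.81; the chloro member, 0.88.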